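A: The forecaster saw the structures and the bonds that change, and it saw no number of the calculation. The step as drawn: `c1cccc(c1)-n1c(-c2ccccc2)cc2c([nH][cH:5][n:6]c21)=O.c1c(ccc([CH2:8][Br:2])c1)F>>O=c1c2cc(n(-c3ccccc3)c2[n+:6]([CH2:8]c2ccc(cc2)F)[cH:5][nH]1)-c1ccccc1.[Br-:2]`

B: What does the drawing give us to work with?

A: As drawn, the step is an SN2 attack on an alkyl halide by the ring nitrogen of a pyridine-type ring.

B: Which atoms are involved?

A: The substrate carries N6 and C5 in its ring, and the fluorobenzyl bromide carries C8 and Br2. In the reactants C8 is bonded to Br2. In the products C8 is bonded to N6, N6 bears a formal positive charge, and Br2 is a bromide anion. Two neutral molecules give a cation and an anion.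

B: What did the forecaster make of that on the question of height?

A: It reasoned that the ring on C8 should stabilise the electron-poor carbon at the saddle point. It judged N6 to be only a moderate nucleophile. The forecaster reasoned that the barrier would combine a free-energy cost of bringing the two molecules together with an electronic barrier from the separated molecules.

B: And what did it picture for the two changing bonds?

A: It expected C8-Br2 to be stretched well beyond its normal length, since the bromide must be substantially ionised. It expected N6-C8 to remain clearly longer than a finished bond.

B: Good. What stands behind the numbers?

A: Behind both energies and geometries stands a neural network potential, OrbMol v2. Barriers count from the isolated molecules, in gas-phase free energy (1 atm, 298 K, low modes after Grimme), except where stated.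

B: How high is the step, then?

A: The two reactants face a 42.2 kcal/mol barrier. The blind forecast of 32.0 kcal/mol for the barrier lay 10.2 kcal/mol too low. The path began from a single starting conformer.

B: Now the saddle point itself. What describes the bonds there?

A: Wiberg bond orders and charges were computed with GFN2-xTB. The structure has a bond order of 0.38 for N6-C8 in the transition state and a bond order of 0.41 for C8-Br2. In the ring, the neighbouring bond shows a bond order of 1.54 for C5-N6.

B: And the two partners, what happens to their charge?

A: The substrate has given up charge at the saddle point, and the fluorobenzyl bromide has taken up charge at the transition state.

B: Give me the lengths, with the breaking bond C8-Br2.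

A: The optimised structures show C8-Br2 of length 1.96 Å at the reactant end of the path and C8-Br2 at 2.66 Å at the saddle point. The forecast of 2.55 Å for C8-Br2 came out 0.11 Å too short.

B: And N6-C8, the new bond?

A: The calculation sets N6-C8 at 1.48 Å in the path's last minimum beside an N6-C8 separation of 1.92 Å at the saddle. The guess of 2.05 Å for N6-C8 was 0.13 Å too long. The potential imitates ωB97M-V/def2-TZVPD.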